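`Fc1ccc([N:1]=[N+:4]=[N-:3])cc1.CO/[CH:7]=[CH:9]/C#N`

The ring in which the bonds change at the transition state holds five atoms, N1, N4, N3, C9 and C7, and the reaction as drawn shows where each of them starts: `Fc1ccc([N:1]=[N+:4]=[N-:3])cc1.CO/[CH:7]=[CH:9]/C#N>>CO[C@H:7]1[N:1](c2ccc(F)cc2)[N:4]=[N:3][C@@H:9]1C#N`. As drawn, from left to right, this step is a 1,3-dipolar cycloaddition of an azide to an alkene. On the azide, N1 carries the fluorinated aryl ring, N4 is the central nitrogen and N3 is the terminal one. On the alkene, C7 carries the methoxy group and C9 the cyano group. N1-C7 and N3-C9 are the two new bonds, C7-C9 drops to a single bond, and N1-N4 drops to a single bond.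

How high is the saddle point on the way to this ring? The answer is a number only once the kind of energy and the zero are named. Here, energies are given in electronic energy at ωB97M-V/def2-TZVP//B3LYP-D3(BJ)/def2-SVP in the gas phase and a barrier is counted from the separated molecules, unless something else is named. The calculation gives the step a 21.7 kcal/mol barrier above the separated molecules, in electronic energy at ωB97M-V/def2-TZVP//B3LYP-D3(BJ)/def2-SVP in the gas phase.

What becomes of that number as the kind of energy changes? The next rung is a 22.2 kcal/mol barrier above the separated molecules, in electronic energy with zero-point energy at ωB97M-V/def2-TZVP//B3LYP-D3(BJ)/def2-SVP in the gas phase. Then comes a 21.9 kcal/mol barrier above the separated molecules, in enthalpy at ωB97M-V/def2-TZVP//B3LYP-D3(BJ)/def2-SVP in the gas phase. The free energy of activation is the difference in Gibbs free energy between the transition state and the starting point, at a stated temperature and standard state. For this saddle point the computed value is a 34.6 kcal/mol barrier above the separated molecules, in free energy (harmonic, 1 atm) at ωB97M-V/def2-TZVP//B3LYP-D3(BJ)/def2-SVP in the gas phase. Put beside the bare electronic energy at the geometry level, the barrier, counted from the separated molecules, rises by 12.9 kcal/mol when free energy (harmonic, 1 atm) takes the place of electronic energy at B3LYP-D3(BJ)/def2-SVP in the gas phase. A separate treatment of the low modes brings a 35.8 kcal/mol barrier above the separated molecules, in free energy (low modes after Grimme, 1 atm) at ωB97M-V/def2-TZVP//B3LYP-D3(BJ)/def2-SVP in the gas phase. The change of standard state gives a 32.7 kcal/mol barrier above the separated molecules, in free energy (harmonic, 1 M) at ωB97M-V/def2-TZVP//B3LYP-D3(BJ)/def2-SVP in the gas phase. With both choices made, the step has a 33.9 kcal/mol barrier above the separated molecules, in free energy (low modes after Grimme, 1 M) at ωB97M-V/def2-TZVP//B3LYP-D3(BJ)/def2-SVP in the gas phase.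

From where is the climb counted? The two partners also form a complex at the reactant end of the path, and this minimum is a starting point of its own. From it the calculation finds a 28.1 kcal/mol barrier above the complex of the two partners, in electronic energy at ωB97M-V/def2-TZVP//B3LYP-D3(BJ)/def2-SVP in the gas phase. The same saddle point, in a free-energy count, stands at a 29.2 kcal/mol barrier above the complex of the two partners, in free energy (low modes after Grimme, 1 atm) at ωB97M-V/def2-TZVP//B3LYP-D3(BJ)/def2-SVP in the gas phase.

How far apart do the two zeros lie? Counted from the complex of the two partners the barrier in electronic energy at B3LYP-D3(BJ)/def2-SVP in the gas phase is 8.1 kcal/mol higher than counted from the separated molecules. The depth of the complex is no sharp number here: in a double-zeta basis close partners borrow each other's basis functions, and that lowers both the complex and the transition state by a few kcal/mol against the separated molecules.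

The path closes on a -10.1 kcal/mol reaction energy between the minima at the two ends of the path, in electronic energy at B3LYP-D3(BJ)/def2-SVP in the gas phase. The step also shows a -16.7 kcal/mol reaction energy between the minima at the two ends of the path, in electronic energy at ωB97M-V/def2-TZVP//B3LYP-D3(BJ)/def2-SVP in the gas phase.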